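Student: In `COC(=O)C[C:4]#[N+:9][S-:5].FC(F)[C:1]#[CH:3]>>COC(=O)C[c:4]1[n:9][s:5][c:1](C(F)F)[cH:3]1`, which bonds change, and how does the path run?

Tutor: Start with the bonds. Two new bonds form, C4-C3 and S5-C1. Two others, C4-N9 and C3-C1, stand as triple bonds on the left and as ring bonds on the right.

Now read the two partners atom by atom. In the left partner, a methylene group links the ester group to C4. C4 is triple-bonded to N9, which carries a positive formal charge, and N9 is bonded to S5, which carries a negative one. In the alkyne, C3 carries the hydrogen and C1 carries the difluoromethyl group. The chain C4, N9, S5 has two ends, and each end meets one alkyne carbon: C4 meets C3, and S5 meets C1. On the right the formal charges are gone, and the molecule holds a five-membered ring. In that ring, C4 keeps the side chain with the ester group, C3 keeps its hydrogen, C1 keeps the difluoromethyl group, and S5 stands between N9 and C1.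

As drawn, from left to right, this step is a 1,3-dipolar cycloaddition of a nitrile sulfide to an alkyne.

The structures tell us which atoms end up joined, and they leave several questions open. Where on the path does the transition state lie? How high is it? Do C4-C3 and S5-C1 change one after the other, or side by side? And what shape does the path have?

Two conventions come in here. Barriers are counted from the complex of the two partners; unless something else is named they are given in electronic energy, in the gas phase, at B3LYP-D3(BJ)/def2-SVP. By bond order is meant the Wiberg bond order in the IAO basis, by charge the IAO charge.

Take the two pairs of atoms that are to be joined, and see where they stand.

1% into the stretch of the path in which the bonds change, the electronic energy at B3LYP-D3(BJ)/def2-SVP in the gas phase stands at 10.0 kcal/mol above the complex of the two partners; C4-C3 is 2.64 Å long (bond order 0.06), S5-C1 is 2.97 Å long (0.07).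

Next comes the top of the climb, and the question of its place on the path. The transition state lies at 21% of the stretch of the path in which the bonds change. Judged by how far the bond changes have come, the transition state is early. As for its height, the calculation gives a barrier of 13.1 kcal/mol in electronic energy above the complex of the two partners at B3LYP-D3(BJ)/def2-SVP in the gas phase. Beside it stands a barrier of 15.2 kcal/mol in electronic energy above the complex of the two partners at ωB97M-V/def2-TZVP//B3LYP-D3(BJ)/def2-SVP in the gas phase.

How do the two new bonds stand against each other at that saddle point? C4-C3 and S5-C1 are about equally far along at the transition state. And where does each one pass the midpoint of its change? C4-C3 reaches half of its change at 42% of the stretch of the path in which the bonds change, and S5-C1 reaches half of its change at 49% of that stretch.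

What shape does the whole path take? The path runs in one stage.

Now look at the same two pairs of atoms once more, toward the close of the stretch, and compare their distances and bond orders with the values you saw at the start.

97% into the stretch of the path in which the bonds change, the electronic energy at B3LYP-D3(BJ)/def2-SVP in the gas phase stands at 61.2 kcal/mol below the complex of the two partners; C4-C3 is 1.46 Å long (bond order 1.18), S5-C1 is 1.90 Å long (1.07). At 97% of that stretch the path is not yet at its end: the energy there lies 15.1 kcal/mol above the minimum at the product end of the path. The step has a reaction energy of -76.3 kcal/mol in electronic energy between the minima at the two ends of the path at B3LYP-D3(BJ)/def2-SVP in the gas phase.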